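The bonds that have to break in `CCC[C:5]1=[C:9](C)[C@@H:2]2CC[C@H:4]1[C:6]2=[O:8]>>CCC[C:5]1=[CH:4]CC[CH:2]=[C:9]1C.[C-:6]#[O+:8]` are C2-C6 and C4-C6, the two links that tie the carbonyl carbon C6 to the ring; no bond forms between atoms that were unbonded. C2-C9 and C5-C4 rise to double bonds, C9-C5 drops to a single bond, and C6-O8 rises to a triple bond. C5 carries the propyl group, C9 carries the methyl group, and the two methylene carbons between C2 and C4 complete a six-membered ring that is present on both sides of the arrow. As drawn, from left to right, this step is a cheletropic loss of carbon monoxide from a cyclic ketone to a diene. The saddle point of this step and the minima on both sides were optimised at B3LYP-D3(BJ)/def2-SVP, and every other level named below is a single point on those geometries. How high is the barrier at the level of the geometries, and what is the reaction energy? What do the other levels give for the same structures, and what shift separates each of them from the level of the geometries? Unless something else is named, an energy here is an electronic energy at B3LYP-D3(BJ)/def2-SVP in the gas phase, and a barrier is counted from the reactant at its lowest located minimum. The calculation assigns the step a barrier in electronic energy above the reactant at its lowest located minimum at B3LYP-D3(BJ)/def2-SVP in the gas phase that comes to 37.2 kcal/mol. Carbon monoxide and the diene, set against the ketone, come with a 13.8 kcal/mol reaction energy in electronic energy between the separate, relaxed molecules of the two sides at B3LYP-D3(BJ)/def2-SVP in the gas phase. Keeping the basis set and replacing the functional, the calculation on those same geometries yields a barrier in electronic energy above the reactant at its lowest located minimum at ωB97X-D/def2-SVP//B3LYP-D3(BJ)/def2-SVP in the gas phase that comes to 45.4 kcal/mol. Going from B3LYP-D3(BJ)/def2-SVP to ωB97X-D/def2-SVP//B3LYP-D3(BJ)/def2-SVP, in electronic energy in the gas phase, raises the barrier, counted from the reactant at its lowest located minimum, by 8.2 kcal/mol. The two sides of the reaction are then separated by an 18.2 kcal/mol reaction energy in electronic energy between the separate, relaxed molecules of the two sides at ωB97X-D/def2-SVP//B3LYP-D3(BJ)/def2-SVP in the gas phase. With that functional kept, the next basis set of the same family brings a barrier in electronic energy above the reactant at its lowest located minimum at ωB97X-D/def2-TZVP//B3LYP-D3(BJ)/def2-SVP in the gas phase that comes to 42.7 kcal/mol. Going from B3LYP-D3(BJ)/def2-SVP to ωB97X-D/def2-TZVP//B3LYP-D3(BJ)/def2-SVP, in electronic energy in the gas phase, raises the barrier, counted from the reactant at its lowest located minimum, by 5.5 kcal/mol. Between the two sides the calculation then places a 12.7 kcal/mol reaction energy in electronic energy between the separate, relaxed molecules of the two sides at ωB97X-D/def2-TZVP//B3LYP-D3(BJ)/def2-SVP in the gas phase. A third basis set under the same functional brings a barrier in electronic energy above the reactant at its lowest located minimum at ωB97X-D/6-311+G(d,p)//B3LYP-D3(BJ)/def2-SVP in the gas phase that comes to 43.2 kcal/mol. Going from B3LYP-D3(BJ)/def2-SVP to ωB97X-D/6-311+G(d,p)//B3LYP-D3(BJ)/def2-SVP, in electronic energy in the gas phase, raises the barrier, counted from the reactant at its lowest located minimum, by 6.0 kcal/mol. The two sides now stand apart by a 14.0 kcal/mol reaction energy in electronic energy between the separate, relaxed molecules of the two sides at ωB97X-D/6-311+G(d,p)//B3LYP-D3(BJ)/def2-SVP in the gas phase. Last comes another functional with that same basis set, and the calculation on those same geometries yields a barrier in electronic energy above the reactant at its lowest located minimum at M06-2X/6-311+G(d,p)//B3LYP-D3(BJ)/def2-SVP in the gas phase that comes to 38.2 kcal/mol. On those geometries the two sides are then separated by a 9.2 kcal/mol reaction energy in electronic energy between the separate, relaxed molecules of the two sides at M06-2X/6-311+G(d,p)//B3LYP-D3(BJ)/def2-SVP in the gas phase.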